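`N#Cc1cccc([C:2]#[N+:8][N-:5][C:6](c2ccccc2)=[O:1])c1`

The bond that has to be made is C2-O1, and as drawn no bond has to be broken. The reaction as drawn is `N#Cc1cccc([C:2]#[N+:8][N-:5][C:6](c2ccccc2)=[O:1])c1>>N#Cc1cccc(-[c:2]2[n:8][n:5][c:6](-c3ccccc3)[o:1]2)c1`. As drawn, from left to right, this step is a ring closure of an N-acyl nitrile imine to a 1,3,4-oxadiazole. In the reactant, C2 carries the benzene ring with the cyano group and is drawn with a triple bond to N8. N8 bears a formal positive charge and N5 a formal negative charge. N5 is joined to C6, and C6 carries the phenyl group and the doubly bonded O1. The atoms C2 and O1 stand at the two ends of an open chain of five atoms: C2, N8, N5, C6 and O1. The product `N#Cc1cccc(-[c:2]2[n:8][n:5][c:6](-c3ccccc3)[o:1]2)c1` has a five-membered ring with two adjacent nitrogen atoms and one oxygen atom, and that ring carries the cyano-bearing benzene ring on one carbon and the phenyl group on the other. The cyano group and the phenyl group appear unchanged on both sides of the drawing. In the drawing, C6-O1 drops to a single bond, N5-C6 rises to a double bond and C2-N8 drops to a double bond. The formal charges on N8 and N5 are gone on the product side. The drawing leaves open how high the barrier is, where the transition state lies and how far C2-O1 has come there.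

As the path is now followed from the reactant end, barriers are counted from the minimum at the reactant end of the path; unless something else is named they are given in electronic energy, in the gas phase, at B3LYP-D3(BJ)/def2-SVP. For the changing bonds, bond orders are Wiberg bond orders in the IAO basis. For this step, the path has a single stage. Where does the transition state lie? The transition state lies at 28% of the stretch of the path in which the bonds change. Is this transition state early or late? Judged by how far the bond changes have come, the transition state is early. How far has C2-O1 come at that point? At 28% of the stretch of the path in which the bonds change the electronic energy at B3LYP-D3(BJ)/def2-SVP in the gas phase is 6.0 kcal/mol above the minimum at the reactant end of the path, with C2-O1 at 2.31 Å (bond order 0.21). How high is the barrier to be crossed? The calculation arrives at a barrier of 6.0 kcal/mol in electronic energy above the minimum at the reactant end of the path at B3LYP-D3(BJ)/def2-SVP in the gas phase, beside a barrier of 4.7 kcal/mol in electronic energy above the minimum at the reactant end of the path at ωB97M-V/def2-TZVP//B3LYP-D3(BJ)/def2-SVP in the gas phase. What does C2-O1 look like on the other side of the transition state? At 73% of the stretch of the path in which the bonds change the electronic energy at B3LYP-D3(BJ)/def2-SVP in the gas phase is 4.7 kcal/mol below the minimum at the reactant end of the path, with C2-O1 at 1.78 Å (bond order 0.70). At 73% of that stretch the path is not yet at its end: the energy there lies 29.1 kcal/mol above the minimum at the product end of the path. The step comes with a reaction energy in electronic energy between the minima at the two ends of the path at B3LYP-D3(BJ)/def2-SVP in the gas phase that comes to -33.8 kcal/mol. This step's reaction energy is better taken from ωB97M-V/def2-TZVP, which on the same geometries gives -43.0 kcal/mol.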